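`C[C:3](=[O:6])[N:8](Cc1ccccc1)[SiH3:5]`

Beside the reacting atoms of the reactant stand a methyl group on C3, a benzyl group on N8 and three hydrogens on the silicon atom Si5. The reaction as drawn, with its reacting atoms labelled, is `C[C:3](=[O:6])[N:8](Cc1ccccc1)[SiH3:5]>>C/[C:3]([O:6][SiH3:5])=[N:8]\Cc1ccccc1`. The step drawn here, read from left to right, is a 1,3-shift of a silyl group from nitrogen to oxygen. The reactant, `C[C:3](=[O:6])[N:8]([SiH3:5])Cc1ccccc1`, is an acetamide whose nitrogen N8 has three bonds: to the carbonyl carbon C3, to the methylene carbon of the benzyl group and to Si5. C3 has three neighbours as well: the methyl carbon, N8 and O6, to which it is joined by a double bond. O6 has no other partner in the reactant. Si5 is bonded to N8 and to its three hydrogens. The four atoms C3, O6, N8 and Si5 are the reacting atoms; the methyl group, the methylene carbon and the phenyl ring lie outside the bond changes and are drawn unchanged. One bond breaks and one forms: Si5-N8 breaks, and Si5-O6 forms. The two remaining changes lie in the chain O6, C3, N8 that links these two bonds: C3-O6 drops to a single bond, and N8-C3 rises to a double bond. The silicon atom keeps its three hydrogens. The product, `C/[C:3](=[N:8]\Cc1ccccc1)[O:6][SiH3:5]`, is a silyl imidate: O6 now bears the silyl group, C3 keeps its methyl group, and N8 bears the benzyl group beside its double bond to C3. In this class one molecule passes through the saddle point; level, geometries and harmonic frequencies: B3LYP-D3(BJ)/def2-SVP, gas phase; both barriers count from the reactant at its lowest located minimum. Vibrations keep half a quantum each even at absolute zero: the zero-point energy; its change on the way to the saddle point goes into the barrier. 14.1 kcal/mol in electronic energy, 13.6 kcal/mol with zero-point energy: a correction of -0.5 kcal/mol. In the 104 reactions counted for this class the median correction is -0.5 kcal/mol, four in five from -0.8 kcal/mol to -0.3 kcal/mol. For a further reaction of the class: its electronic barrier less 0.5 kcal/mol, margin 0.3 kcal/mol: enough in at least four of five counted reactions. Here: 14.1 kcal/mol less 0.5 kcal/mol leaves 13.6 kcal/mol, against 13.6 kcal/mol computed: 0.0 kcal/mol apart, inside the margin.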